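Question: for the loss of a hydrogen molecule from `O=CC[C@H]1CO1`, how high is the barrier, and what does the transition state look like?

The labelled reaction is `O=[CH:3][CH2:8][C@H]1CO1>>[H][H].O=[C:3]=[CH:8][C@H]1CO1`. The forecaster's first thought on seeing the structures was that the two hydrogens would leave in one act. It pictured H3 and H8 lying side by side over the bond between C3 and C8, where they would join while their bonds to carbon stretched. The forecaster thought of the three-membered ether ring beyond C8 as a spectator, and it reasoned that the step should behave like the same elimination from a plain aldehyde.

On the barrier, the forecaster argued that such an elimination should be costly, since two strong bonds from carbon to hydrogen would have to give way inside a small ring of reacting atoms. It also expected the ketene and the hydrogen molecule to lie above the aldehyde in energy. From that the forecaster inferred that the transition state should look like the products and so should come late on the path. The bond between the two hydrogens was expected to be close to its final length, and the forecaster reasoned that C3-H3 should already be stretched a long way.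

Read from the drawn structures, the changes are these. H3-H8 forms. C3-H3 breaks, and C8-H8 breaks. C3-C8 rises to a double bond, the carbon-carbon double bond of `O=[C:3]=[CH:8][C@H]1CO1`. The four reacting atoms H3, C3, C8 and H8 make up the ring at the transition state.

Geometry comes before energy. The optimised saddle point has a single imaginary frequency of 1381i cm-1, and H3-H8 makes up 60% of the stretching of the three forming and breaking bonds in the imaginary mode. The new bond is the one to look at next: the saddle point shows H3-H8 at 1.05 Å at the transition state, against H3-H8 at 0.76 Å at the product end of the path. On that distance, the blind forecast of 1.05 Å for H3-H8 at the transition state came out exactly right, which counts as a hit. The aldehydic bond starts with C3-H3 at 1.12 Å at the reactant end of the path, and at the saddle point the structure has C3-H3 at 1.30 Å at the transition state. The forecast of 1.55 Å for C3-H3 came out 0.25 Å too long. The other bond from carbon to hydrogen remains, and here C8-H8 at the transition state, 1.74 Å, is longer than C3-H3, 1.30 Å.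

How far has each bond come? A word on terms: by bond order is meant the Wiberg bond order in the IAO basis, by charge the IAO charge, at B3LYP-D3(BJ)/def2-SVP. In the calculation, C8-H8 has covered 75% of the way to its product bond order at the transition state, while C3-H3 has covered 42% of the way to its product bond order. For the bond between the hydrogens, H3-H8 has covered 27% of the way to its product bond order. The carbon-carbon bond has a C3-C8 bond order of 1.36. As a summary figure, on average the three forming and breaking bonds stand at 48% of their change in bond order. Regarding the place of the saddle point on the path, the blind forecast that the transition state would be late does not hold: the transition state is central.

Now the energies, for which a convention is needed: barriers are counted from the minimum at the reactant end of the path; unless something else is named they are given in electronic energy, in the gas phase, at ωB97M-V/def2-TZVP//B3LYP-D3(BJ)/def2-SVP. The products are reached with a reaction energy of 34.2 kcal/mol in electronic energy between the minima at the two ends of the path at ωB97M-V/def2-TZVP//B3LYP-D3(BJ)/def2-SVP in the gas phase. Two other functionals can be set down beforehand. One gives a barrier in electronic energy above the minimum at the reactant end of the path at B3LYP-D3(BJ)/def2-SVP in the gas phase that comes to 78.3 kcal/mol. Another gives a barrier in electronic energy above the minimum at the reactant end of the path at M06-2X/def2-TZVP//B3LYP-D3(BJ)/def2-SVP in the gas phase that comes to 82.2 kcal/mol. The answer to the question of height is a barrier in electronic energy above the minimum at the reactant end of the path at ωB97M-V/def2-TZVP//B3LYP-D3(BJ)/def2-SVP in the gas phase that comes to 81.8 kcal/mol. As to that height, the blind forecast of 85.0 kcal/mol for the barrier in electronic energy above the minimum at the reactant end of the path at ωB97M-V/def2-TZVP//B3LYP-D3(BJ)/def2-SVP in the gas phase came out 3.2 kcal/mol too high.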